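Notes to self on one change in a ring closure. Start with the drawing: `Cl/[CH:3]=[CH:9]/[CH:6]=[CH2:5].CN(C)C(=O)C[CH:1]=[O:8]>>CN(C)C(=O)C[C@H:1]1[C@H:3](Cl)[CH:9]=[CH:6][CH2:5][O:8]1`. The diene `[CH2:5]=[CH:6]/[CH:9]=[CH:3]/Cl` carries its chlorine on C3, at one end of the four-carbon chain, and the other end is the methylene carbon C5. The aldehyde `CN(C)C(=O)C[CH:1]=[O:8]` brings C1 and O8. C3-C1 and C5-O8 are the two new bonds, and the product `CN(C)C(=O)C[C@@H:1]1[O:8][CH2:5][CH:6]=[CH:9][C@H:3]1Cl` is a six-membered ring holding one oxygen. C1-O8, C3-C9 and C5-C6 drop to single bonds and C9-C6 rises to a double bond.

The second member keeps the diene and swaps the aldehyde for `[O:8]=[CH:1]CF`. C1 bears a methylene carbon in both members, and that carbon carries the dimethylcarbamoyl group in one and a fluorine in the other. The changed group stands on no reacting atom: it sits on the carbon next to C1.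

The forecaster reasoned that electron withdrawal near C1 would help a carbonyl accepting electrons from the diene. It expected fluorine on the neighbouring carbon to pull very strongly. The amide carbonyl should pull more weakly because its nitrogen would push density back into it. The forecaster assumed that contact between the amide group and the diene would recover part of the difference. The forecaster concluded that the fluoro member would have the lower barrier and would lie below the other by a gap it named.

Unless something else is named, barriers are counted from the separated molecules and given in electronic energy, in the gas phase, at ωB97M-V/def2-TZVP//B3LYP-D3(BJ)/def2-SVP. On the order of the two members, the blind forecast that the fluoro member would have the lower barrier does not hold: the barrier in electronic energy above the separated molecules at ωB97M-V/def2-TZVP//B3LYP-D3(BJ)/def2-SVP in the gas phase for the fluoro member, 24.5 kcal/mol, is higher than that for the dimethylcarbamoyl member, 22.5 kcal/mol. From one member to the other, the barrier in electronic energy above the separated molecules at ωB97M-V/def2-TZVP//B3LYP-D3(BJ)/def2-SVP in the gas phase of the fluoro member lies 2.0 kcal/mol above that of the dimethylcarbamoyl member. The blind forecast of 1.5 kcal/mol for the gap by which the fluoro member would lie below the other, both barriers taken in electronic energy above the separated molecules at ωB97M-V/def2-TZVP//B3LYP-D3(BJ)/def2-SVP in the gas phase, came out 3.5 kcal/mol too large.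

Next the transition states, one member beside the other. Charges are IAO charges and bond orders are Wiberg bond orders in the IAO basis, at B3LYP-D3(BJ)/def2-SVP. The group sits one carbon away from C1. The bond to ask about next is C3-C1, the new bond at the chlorine end of the diene. For that forming bond, C3-C1 at the transition state of the fluoro member, 2.11 Å, is longer than that bond at the transition state of the dimethylcarbamoyl member, 2.07 Å. Then the remaining bond and the carbon charges: the two members are about the same in the C5-O8 distance, the charge on C3, the charge on C5 and the charge on C1, all at the transition state. That leaves O8, the aldehyde oxygen: the charge on O8 at the transition state of the dimethylcarbamoyl member, -0.45 e, is more negative than that at the transition state of the fluoro member, -0.42 e.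

Placing each saddle point along its own path, the transition state of the dimethylcarbamoyl member is central, while the transition state of the fluoro member is early. Where the step ends, in the product ring: the reaction energy in electronic energy between the separate, relaxed molecules of the two sides at ωB97M-V/def2-TZVP//B3LYP-D3(BJ)/def2-SVP in the gas phase for the dimethylcarbamoyl member, -29.0 kcal/mol, and that for the fluoro member, -29.9 kcal/mol, are about the same. Then a look back at the barriers from the level of the geometries: the barrier in electronic energy above the separated molecules at B3LYP-D3(BJ)/def2-SVP in the gas phase for the dimethylcarbamoyl member, 15.5 kcal/mol, is lower than that for the fluoro member, 17.2 kcal/mol.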